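`FC(F)(F)[C:9]#[N+:3][O-:5].c1coc([C:6]#[N:1])n1`

The trifluoromethyl group sits directly on C9, the carbon of the nitrile oxide `FC(F)(F)[C:9]#[N+:3][O-:5]`, and C9 is otherwise bonded to N3. N3 carries the formal positive charge, and O5, bonded to N3, carries the formal negative charge. In the partner `c1coc([C:6]#[N:1])n1`, the cyano carbon C6 is attached to an oxazole ring, at the ring carbon that stands between the ring oxygen and the ring nitrogen. N1 is the terminal atom of the cyano group and bears no substituent. None of the reacting atoms carries a hydrogen. Written as one equation, the step is `FC(F)(F)[C:9]#[N+:3][O-:5].c1coc([C:6]#[N:1])n1>>FC(F)(F)[c:9]1[n:3][o:5][c:6](-c2ncco2)[n:1]1`. As drawn, from left to right, this step is a 1,3-dipolar cycloaddition of a nitrile oxide to a nitrile.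

Two bonds form, and each joins one molecule to the other. C9-N1 is the new bond from the carbon of the nitrile oxide to the terminal nitrogen of the cyano group. O5-C6 is the new bond from the oxygen of the nitrile oxide to the cyano carbon. Both triple bonds of the reactants are given up: C9-N3 and N1-C6 become ring bonds of the product. N3 and O5 remain bonded to each other, and every atom of both molecules is kept. At the saddle point, the reacting atoms form a ring of five atoms. The product `FC(F)(F)[c:9]1[n:3][o:5][c:6](-c2ncco2)[n:1]1` has a new five-membered ring with nitrogen at N1 and N3 and oxygen at O5. In it, C9 bears the trifluoromethyl group, C6 bears the oxazole ring, and the formal charges are gone.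

Both barriers are electronic energies in the gas phase, counted from the separated molecules, on geometries from B3LYP-D3(BJ)/def2-SVP. The barrier of this step: 11.0 kcal/mol at B3LYP-D3(BJ)/def2-SVP; 13.2 kcal/mol at B3LYP-D3(BJ)/def2-TZVP; the move, +2.2 kcal/mol. Among the 32 steps of its class computed alike the median move is +2.8 kcal/mol; between +1.9 kcal/mol and +3.6 kcal/mol lie eight of ten: this step lies inside that span. In eight of ten or more of these steps the class's median, added to the barrier at B3LYP-D3(BJ)/def2-SVP, gave the barrier at B3LYP-D3(BJ)/def2-TZVP to within 0.9 kcal/mol: on a next step of the class computed alike allow for that much. This step's own sum, 13.8 kcal/mol, misses its barrier at B3LYP-D3(BJ)/def2-TZVP by 0.6 kcal/mol: within the allowance; taken as it is, the barrier at B3LYP-D3(BJ)/def2-SVP misses that at B3LYP-D3(BJ)/def2-TZVP by 2.2 kcal/mol; this step is itself among the 32 steps counted.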